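Start with what hangs on the reacting atoms in `C/[N+:4]([CH2-:5])=[CH:8]\C#N.C[C:9]#[C:2]Br>>C[N:4]1[CH2:5][C:2](Br)=[C:9](C)[C@@H:8]1C#N`. The step drawn here, read from left to right, is a 1,3-dipolar cycloaddition of an azomethine ylide to an alkyne.

The azomethine ylide `[CH2-:5]/[N+:4](C)=[CH:8]/C#N` brings three reacting atoms in a row, C5, N4 and C8, and each of them carries something different. C5 is a plain methylene end, with two hydrogens and the formal negative charge. N4, in the middle, holds the formal positive charge and a methyl group. C8 has one hydrogen and a cyano group, and it is doubly bonded to N4. The alkyne `C[C:9]#[C:2]Br` has a different group on each of its two reacting carbons: C9 carries a methyl group and C2 carries a bromine, and these two carbons share the triple bond.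

Now for what gets connected. Two bonds form, and each joins one end of the ylide to one carbon of the alkyne. C8-C9 forms between the carbon with the cyano group and the carbon with the methyl group. C5-C2 forms between the methylene end and the carbon with the bromine. C9-C2 goes from the triple bond of the alkyne to the double bond of the product, and N4-C8 goes from a double bond to a single bond. No atom leaves and no hydrogen moves: every atom of both starting molecules turns up in `CC1=C(Br)CN(C)[C@H]1C#N`.

Now walk round that product atom by atom. The ring has five atoms: N4, C5, C2, C9 and C8. N4 keeps its methyl group and now carries no formal charge. C5 is a ring methylene, still with its two hydrogens, and it sits next to C2. C2 keeps the bromine and C9 keeps the methyl group, and these two carbons are the ends of the ring double bond. C8 keeps its hydrogen and its cyano group, so the cyano group stands on the ring carbon between N4 and C9. C8 now has four different neighbours, which makes it a stereocentre, and the product is drawn as one configuration at that carbon.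

At B3LYP-D3(BJ)/def2-SVP in the gas phase: electronic energies, counted from the complex of the two partners; a bond's progress is the share made of its change in Wiberg bond order between the path's two ends. The step has a barrier of 7.2 kcal/mol and a reaction energy of -70.7 kcal/mol. At the saddle point C8-C9 measures 2.62 Å (bond order 0.16) and C5-C2 measures 2.39 Å (bond order 0.22). On the mean the two forming bonds have come 19% of their way at the saddle point; the 123 steps of its class computed alike show a median of 21%, eight of ten between 15% and 23%: this step lies inside that span. Halved at the median of their reaction energies, -67.2 kcal/mol, these steps show a median of 19% at the saddle points of the more downhill half and of 22% in the other half: in this class the bonds have come less far at the saddle points of the more downhill steps; this step is of the more downhill half. Three classes computed alike, in the order of their median reaction energies, each with that median and with the median of how far the bonds have come at its saddle points: this step's own class, 123 steps: -67.2 kcal/mol, 21%; 90 steps of the kind a [3,3]-sigmatropic rearrangement of an allylic imidate to an amide (the Overman type): -19.1 kcal/mol, 45%; 49 steps of the kind a loss of carbon monoxide from a pyrrole-2,3-dione to an imidoylketene: +39.7 kcal/mol, 75%. A next step of this step's class has 6 points to allow for around the class's median: eight of ten or more of its steps keep within that; less far the more downhill that next step is. At the more reliable ωB97M-V/def2-TZVP the median reaction energy for the loss of carbon monoxide from a pyrrole-2,3-dione to an imidoylketene would be about +31 kcal/mol in place of +39.7 kcal/mol.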